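Bonds to make and break in `CC(C)(C)C1CC[C:9](=[O+:8][O-:5])CC1>>CC(C)(C)C1CC[C:9]2(CC1)[O:8][O:5]2`: C9-O5 has to form, and C9-O8 drops to a single bond. As drawn, from left to right, this step is a closure of a carbonyl oxide to a dioxirane. The reactant, `CC(C)(C)C1CC[C:9](=[O+:8][O-:5])CC1`, is a cyclohexane ring with a tert-butyl group on the ring carbon three bonds from C9, whichever way round you count. C9 is the ring carbon that carries the reacting unit. As drawn it has three neighbours: two ring methylene carbons and O8, to which it is double-bonded. O8 bears the formal positive charge and is joined to C9 and O5. O5 is the end of the chain, bonded to O8 alone, and bears the formal negative charge. Worth remembering for later: the new bond links the two ends of one open chain, C9 and O5, inside a single molecule. The product, `CC(C)(C)C1CC[C:9]2(CC1)[O:8][O:5]2`, has one new feature, a three-membered ring of C9, O8 and O5, spiro to the cyclohexane at C9. C9 now bears two oxygens and its two ring methylenes, and neither oxygen carries a formal charge. The two barriers told here count from the reactant at its lowest located minimum; in this class one molecule passes through the saddle point; all at B3LYP-D3(BJ)/def2-SVP in the gas phase, the geometries and harmonic frequencies too. The zero-point energy is the vibrational energy left at absolute zero; the saddle point's share less the starting point's is added to the electronic barrier. The electronic barrier of this step, 21.6 kcal/mol, becomes 21.2 kcal/mol with zero-point energy: the correction amounts to -0.4 kcal/mol. 32 steps of the class are counted: their median correction is -0.9 kcal/mol, and four of five run from -1.4 kcal/mol to -0.7 kcal/mol; this step's correction lies over that range. Once 0.9 kcal/mol was taken off, the electronic barrier came within the margin, 0.5 kcal/mol, of the barrier with zero-point energy in at least four of five counted steps; estimate a further step likewise. Checked on this step itself: 20.7 kcal/mol from the rule, 21.2 kcal/mol from the calculation, a distance of 0.5 kcal/mol, inside the margin; the margin is the greater distance from the median to an end of the range, so a step past the end nearer the median may still fall inside it.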